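`[H]/N=[C:1]([O:5]C)/[C:6](C)=[CH:4]/C`

Student: What does it do to the barrier of this methoxy shift if the methyl group on C4 is swapped for an amino group?

Look at the two reactions as drawn. The methyl member is `[H]/N=[C:1]([O:5]C)/[C:6](C)=[CH:4]/C>>C[O:5][CH:4](C)[C:6](C)=[C:1]=N`, the amino member is `[H]/N=[C:1]([O:5]C)/[C:6](C)=[CH:4]/N>>C[O:5][CH:4](N)[C:6](C)=[C:1]=N`. In each reactant the methoxy oxygen O5 sits on C1, the carbon that also carries the imine nitrogen. C1 is bonded to C6, which bears a methyl group, and C6 is double-bonded to C4. In each product O5 sits on C4, C4-C6 has dropped to a single bond, and C1 stands between two double bonds, one to C6 and one to nitrogen. The bond C4-O5 forms and the bond between O5 and C1 breaks. The four reacting atoms C1, O5, C4 and C6 make a ring of four at the transition state. The group that varies stands directly on C4, the atom that receives the oxygen.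

What would one expect from the structures alone? The forecaster pictured an oxygen that keeps its electron pair at the transition state, and it reasoned that the carbon frame would then carry a partial positive charge shared by C1 and C4. The forecaster argued that the lone pair of an amino group on C4 would feed that charge, whereas a methyl group was expected to give only weak help. It also thought that the amino group would stabilise the reactant through conjugation with the imidate, but it expected this gain to be the smaller of the two effects. The forecaster therefore expected the amino member to have the clearly lower barrier.

A word on conventions before any energy: the level is B3LYP-D3/TZVP in the gas phase and the energies are given in electronic energy, unless something else is named; a barrier is counted from the reactant as the data set optimised it on its own. The energies are the RGD1 data set's own, at B3LYP-D3/TZVP; the set assigned each saddle point to its reaction with a trained classifier and reports no path followed from any of them at a DFT level; bond orders and charges are ours, at B3LYP-D3(BJ)/def2-SVP on the data set's geometries. As to which member it is, the blind forecast that the amino member would have the lower barrier holds: the barrier in electronic energy at B3LYP-D3/TZVP in the gas phase (above the reactant as the data set optimised it on its own) for the amino member, 54.9 kcal/mol, is lower than that for the methyl member, 65.8 kcal/mol. Put as a difference, the barrier in electronic energy at B3LYP-D3/TZVP in the gas phase (above the reactant as the data set optimised it on its own) of the amino member lies 10.9 kcal/mol below that of the methyl member. On the size of that gap: the blind forecast of 6.0 kcal/mol for the gap by which the amino member would lie below the other, both barriers taken in electronic energy at B3LYP-D3/TZVP in the gas phase (above the reactant as the data set optimised it on its own), came out 4.9 kcal/mol too small.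

Now the two transition states, bond by bond. The varied group stands on C4. The bond to ask about next is C4-O5. In the optimised saddle points, C4-O5 at the transition state of the methyl member, 1.93 Å, and that bond at the transition state of the amino member, 1.94 Å, are about the same. For the bond at C1, O5-C1 at the transition state of the methyl member, 1.85 Å, and C1-O5 at the transition state of the amino member, 1.84 Å, are about the same.

How far has each bond changed? Here by bond order is meant the Wiberg bond order in the IAO basis, at B3LYP-D3(BJ)/def2-SVP on the data set's geometries. For the forming bond, C4-O5 has made 47% of its change in bond order at the transition state of the methyl member, and C4-O5 has made 42% of its change in bond order at the transition state of the amino member. For the breaking bond, the share of its change in bond order that O5-C1 has made at the transition state of the methyl member, 56%, and the share of its change in bond order that C1-O5 has made at the transition state of the amino member, 57%, are about the same. On the position of the saddle point, the transition state is central in both members.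

What remains is the product side of each step: the reaction energy in electronic energy at B3LYP-D3/TZVP in the gas phase (between the molecules of the two sides, each as the data set optimised it on its own) for the methyl member, 19.6 kcal/mol, is lower than that for the amino member, 23.7 kcal/mol.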